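The hydrogen member is drawn as `[CH:8]#[N+:4][O-:3].C/[N:9]=[CH:2]/CC(F)(F)F>>C[N:9]1[CH:8]=[N:4][O:3][C@@H:2]1CC(F)(F)F`, the chloro member as `Cl[C:8]#[N+:4][O-:3].C/[N:9]=[CH:2]/CC(F)(F)F>>C[N:9]1[C:8](Cl)=[N:4][O:3][C@@H:2]1CC(F)(F)F`.

As drawn, from left to right, either reaction is a 1,3-dipolar cycloaddition of a nitrile oxide to an imine.

What stays the same in the hydrogen member and the chloro member is the imine: a methyl group on N9, a double bond N9-C2, and on C2 one hydrogen and a trifluoroethyl chain, which is a methylene joined to a carbon with three fluorines. The partner in each case is a nitrile oxide, a chain of three atoms, C8, N4 and O3, with a triple bond C8-N4, a formal plus charge on N4 and a formal minus charge on O3.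

The bond changes are shared too. Two bonds form: C8-N9 and O3-C2. N9-C2 drops to a single bond, and C8-N4, drawn triple in the nitrile oxide, is drawn double in the product.

The one group that differs sits on C8: the hydrogen member has a hydrogen there, the chloro member a chlorine. C8 is itself a reacting atom, the carbon that takes on the new bond to N9, so the changed group stands directly on a bond-forming atom.

Each product is a neutral five-membered ring of C2, O3, N4, C8 and N9, with hydrogen on C8 in one product and chlorine in the other. The methyl group stays on N9, and the trifluoroethyl chain stays on C2, now a stereocentre.

For either member a barrier is the height above the separated molecules; gaps of 1.0 kcal/mol or less are left uncalled; the numbers compared are electronic energies at B3LYP-D3(BJ)/def2-SVP; no structure is optimised anew in the solvent model: the geometries are the gas-phase ones.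

The hydrogen member's barrier stands at 9.0 kcal/mol and the chloro member's at 2.9 kcal/mol in the gas phase; between the two lies a gap of 6.1 kcal/mol, the chloro member being the lower.

In a conductor-like polarizable continuum model of acetonitrile the calculation gives 10.8 kcal/mol for the hydrogen member and 4.8 kcal/mol for the chloro member; between the two lies a gap of 6.0 kcal/mol, the chloro member being the lower.

From the gas phase to the conductor-like model of acetonitrile the hydrogen member's barrier moves by +1.8 kcal/mol and the chloro member's by +1.9 kcal/mol; the gap between the two, counted as the chloro member's barrier less the hydrogen member's, changes from -6.1 kcal/mol to -6.0 kcal/mol, by 0.1 kcal/mol.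

Taking the counted pairs of the class together, 67 pairs of 59 reactions, a barrier's move has a median size of 2.5 kcal/mol, a gap's move one of 0.4 kcal/mol, and eight of ten gaps move by no more than 1.6 kcal/mol; counted over the 56 pairs whose gap is called in the gas phase: the same order in the conductor-like model of acetonitrile in 51, the other order in none, too close to call in 5; this pair is among those counted.

For a further pair of this class, the gap in the conductor-like model of acetonitrile is estimated as the gap in the gas phase, plus or minus 1.6 kcal/mol in eight cases of ten; a barrier by itself moves by 2.5 kcal/mol in the median, at least twice as far as a gap (0.4 kcal/mol); none of these numbers says how accurate the continuum model is.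

This pair's own move of the gap, 0.1 kcal/mol, lies within the 1.6 kcal/mol of eight in ten; and the order stands: the lower barrier is the chloro member's in the gas phase and in the conductor-like model of acetonitrile.

How often such an estimate holds was counted on some computed cases of the class; for further cases it may hold less often.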